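`[Rh+2:4]<-1<-2<-3<-4([O:5]C(=[O:1])C)(<-[cH]5[cH-]1[cH]4[cH]2[cH]35)<-[n:3]1c(-c2c(C)nc(c[cH:6]2)N(C)C)n(C)c(=O)c2c(cc(C)n12)C(C)C`

Both sides of this step keep the pyridine with its methyl and dimethylamino groups, the heterocycle that carries N3 and its isopropyl group, and the Rh4-N3 bond. The step as drawn: `[Rh+2:4]<-1<-2<-3<-4([O:5]C(=[O:1])C)(<-[cH]5[cH-]1[cH]4[cH]2[cH]35)<-[n:3]1c(-c2c(C)nc(c[cH:6]2)N(C)C)n(C)c(=O)c2c(cc(C)n12)C(C)C>>[Rh+2:4]<-1<-2<-3<-45(<-[n:3]6n7c(c(n(c6-c6c(C)nc(c[c:6]65)N(C)C)C)=O)c(C(C)C)cc7C)(<-[O:5]=C(C)[OH:1])<-[cH]5[cH]4[cH]1[cH]3[cH-]25`

The step is a carbon-hydrogen cleavage at rhodium in which a bound carboxylate takes the hydrogen. In the drawing Rh4-C6 and H6-O1 form while C6-H6 breaks. The structures and energies rest on OrbMol v2, a neural network potential. C6 is a pyridine carbon next to the carbon that carries the heterocycle, and H6 sits on it. The ligands on Rh4 at the start include cyclopentadienyl and acetate. The acetate holds Rh4 through O5, and O1 stands free as its carbonyl oxygen. In the end form acetic acid stays on the metal through O5, with the former H6 on O1, and the new bond completes a ring through Rh4, N3 and C6.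

The forecaster, given the structures, the kind of step and a remark on the starting form but no number, saw a crowded piano stool with N3 and O5 on the metal and O1 free to swing toward H6, and took the step as a concerted internal deprotonation. The cationic rhodium under a plain ring stayed electrophilic and fairly open, which argued for a modest barrier. The substrate pulled the other way, as the forecaster reckoned that forming the metallacycle meant flattening the twisted biaryl axis and pressing the pyridine's ortho methyl against the nitrogen methyl, a cost paid largely at the transition state. The dimethylamino group made C6 somewhat more nucleophilic, yet that carbon was not especially acidic, and weak contacts with the free carbonyl might stabilise the start. Weighing these, the forecaster settled on a middling barrier. The product kept acetic acid on its carbonyl oxygen and gained a strong metal-aryl bond, but it lost an anionic oxygen donor and kept some of the strain, which pointed to a moderately uphill step. At the transition state the forecaster pictured the metal-carbon bond nearly made, the carbon-hydrogen bond clearly stretched and the proton about midway to O1 or slightly nearer carbon.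

Now the calculation. OrbMol v2 approximates ωB97M-V/def2-TZVPD; a small network trained at this level on like steps corrected the electronic energies. The complex is a cation with one charge, treated without a counterion. Numbers mean gas-phase electronic energy, measured from the starting form. This step carries a barrier that comes to 20.3 kcal/mol. One initial conformer lies behind the barrier. The guess for the barrier, 20.0 kcal/mol, proved 0.3 kcal/mol too low. Opening the carboxylate chelate comes before this step and is not in the barrier. Zero-point energy is not part of the electronic energies, and a hydrogen moves in this step. The step ends 2.3 kcal/mol above its start. On end minus start the forecaster gave 7.0 kcal/mol, which is 4.7 kcal/mol too high.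

Then the geometry. In the starting form Rh4-C6 is 2.90 Å, at the top of the barrier 2.24 Å, in the final form 2.01 Å. The forecast of 2.20 Å for Rh4-C6 in the transition structure proved 0.04 Å too short. In the starting form C6-H6 is 1.08 Å, at the top of the barrier 1.33 Å. For C6-H6 in the transition structure the guess stood at 1.35 Å, 0.02 Å too long. H6-O1 passes from 1.33 Å at the top of the barrier to 0.98 Å in the final form. The angle C6-H6-O1 measures 162° at the top of the barrier. Rh4-O5 is 2.04 Å in the starting form, 2.06 Å at the top of the barrier and 2.15 Å in the final form. The angle O5-Rh4-C6 measures 102° at the top of the barrier. The angle N3-Rh4-C6 passes from 78° at the top of the barrier to 79° in the final form.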